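`Fc1cc(F)c[n:7]c1.C[C:9](=[O:1])[O:3][OH:4]`

Let us start with what is drawn. N7 is a ring nitrogen with no group on it, the two ring carbons next to it each carry hydrogen, and fluorine stands on both carbons meta to N7. In the peracid, O4 carries H4 and is bonded to O3, O3 is bonded to C9, and C9 also holds the carbonyl oxygen O1 and a methyl group. So on the board we have `Fc1cc(F)c[n:7]c1.C[C:9](=[O:1])[O:3][OH:4]>>Fc1cc(F)c[n+:7]([O-:4])c1.C[C:9]([OH:1])=[O:3]`. As drawn, from left to right, this step is an oxidation of a pyridine at nitrogen to its N-oxide by a peracid. Reading across, N7-O4 and H4-O1 are new bonds, O4-H4 and O4-O3 break, O3-C9 gains double-bond character and C9-O1 drops to a single bond.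

How high should this be? The forecaster reasoned that the strength of the nitrogen as a nucleophile governed the barrier. It thought the two fluorines made the ring a poorer nucleophile than plain pyridine. It expected a barrier somewhat above the one for plain pyridine. It also expected the cost of stretching the oxygen-oxygen bond to be partly offset by the growing nitrogen-oxygen bond and the proton shift. For the overall energy, the forecaster reasoned that a weak oxygen-oxygen bond was traded for a strong nitrogen-oxygen bond. It expected the change from peracid to carboxylic acid to add to that gain. The fluorines should give a little of it back, by its reckoning.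

Now we need an energy. Unless something else is named, an energy here is an electronic energy at ωB97M-V/def2-TZVP on geometries from B3LYP-D3(BJ)/def2-SVP in the gas phase and a barrier is counted from the separated molecules. On that footing the calculation gives a barrier of 26.4 kcal/mol in electronic energy above the separated molecules at ωB97M-V/def2-TZVP//B3LYP-D3(BJ)/def2-SVP in the gas phase. The blind forecast of 22.0 kcal/mol for the barrier in electronic energy above the separated molecules at ωB97M-V/def2-TZVP//B3LYP-D3(BJ)/def2-SVP in the gas phase came out 4.4 kcal/mol too low.

Let us walk along the kinds of energy. The first stop is a barrier of 26.0 kcal/mol in electronic energy with zero-point energy above the separated molecules at ωB97M-V/def2-TZVP//B3LYP-D3(BJ)/def2-SVP in the gas phase. Next comes a barrier of 26.1 kcal/mol in enthalpy above the separated molecules at ωB97M-V/def2-TZVP//B3LYP-D3(BJ)/def2-SVP in the gas phase. The free energy of activation is the difference in Gibbs free energy between the saddle point and the starting molecules, and it is the quantity that enters a rate. Here we write down a barrier of 36.4 kcal/mol in free energy (harmonic, 1 atm) above the separated molecules at ωB97M-V/def2-TZVP//B3LYP-D3(BJ)/def2-SVP in the gas phase. The treatment of the low modes brings us to a barrier of 38.0 kcal/mol in free energy (low modes after Grimme, 1 atm) above the separated molecules at ωB97M-V/def2-TZVP//B3LYP-D3(BJ)/def2-SVP in the gas phase. Over at the other standard state we have a barrier of 34.5 kcal/mol in free energy (harmonic, 1 M) above the separated molecules at ωB97M-V/def2-TZVP//B3LYP-D3(BJ)/def2-SVP in the gas phase. With both changes we arrive at a barrier of 36.1 kcal/mol in free energy (low modes after Grimme, 1 M) above the separated molecules at ωB97M-V/def2-TZVP//B3LYP-D3(BJ)/def2-SVP in the gas phase.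

Now we hold the geometries and change the method. Level after level on the same structures (the saddle point and the minima on both sides, from B3LYP-D3(BJ)/def2-SVP), the barrier in electronic energy above the separated molecules in the gas phase reads 16.1 kcal/mol at B3LYP-D3(BJ)/def2-SVP, 29.9 kcal/mol at M06-2X/def2-TZVP, 23.5 kcal/mol at ωB97X-D/6-311+G(d,p), 26.0 kcal/mol at ωB97X-D/def2-TZVP and 26.4 kcal/mol at ωB97M-V/def2-TZVP. Taking the methods in turn, from B3LYP-D3(BJ)/def2-SVP to M06-2X/def2-TZVP//B3LYP-D3(BJ)/def2-SVP the barrier, counted from the separated molecules, rises by 13.8 kcal/mol; both barriers are in electronic energy in the gas phase. Next on the board, from B3LYP-D3(BJ)/def2-SVP to ωB97X-D/6-311+G(d,p)//B3LYP-D3(BJ)/def2-SVP the barrier, counted from the separated molecules, rises by 7.4 kcal/mol; both barriers are in electronic energy in the gas phase. And with the other basis set, from B3LYP-D3(BJ)/def2-SVP to ωB97X-D/def2-TZVP//B3LYP-D3(BJ)/def2-SVP the barrier, counted from the separated molecules, rises by 9.9 kcal/mol; both barriers are in electronic energy in the gas phase.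

Last, the surrounding medium. The barrier, counted from the separated molecules, falls by 4.9 kcal/mol on the way from the gas phase into a conductor-like polarizable continuum model of acetonitrile, at B3LYP-D3(BJ)/def2-SVP, in electronic energy. In the second model of that solvent, the barrier, counted from the separated molecules, falls by 3.7 kcal/mol on the way from the gas phase into the SMD (solvation model based on density) continuum model of acetonitrile, at B3LYP-D3(BJ)/def2-SVP, in electronic energy. Turning to the other solvent, the barrier, counted from the separated molecules, falls by 2.6 kcal/mol on the way from the gas phase into a conductor-like polarizable continuum model of toluene, at B3LYP-D3(BJ)/def2-SVP, in electronic energy; the barrier, counted from the separated molecules, falls by 1.9 kcal/mol on the way from the gas phase into the SMD (solvation model based on density) continuum model of toluene, at B3LYP-D3(BJ)/def2-SVP, in electronic energy.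

Where does the step lead? The path ends on a reaction energy of -25.0 kcal/mol in electronic energy between the minima at the two ends of the path at ωB97M-V/def2-TZVP//B3LYP-D3(BJ)/def2-SVP in the gas phase. The geometry's own method gives a reaction energy of -27.4 kcal/mol in electronic energy between the minima at the two ends of the path at B3LYP-D3(BJ)/def2-SVP in the gas phase. We also have a reaction energy of -19.6 kcal/mol in electronic energy between the separate, relaxed molecules of the two sides at ωB97M-V/def2-TZVP//B3LYP-D3(BJ)/def2-SVP in the gas phase. The blind forecast of -38.0 kcal/mol for the reaction energy in electronic energy between the separate, relaxed molecules of the two sides at ωB97M-V/def2-TZVP//B3LYP-D3(BJ)/def2-SVP in the gas phase came out 18.4 kcal/mol too low.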